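Notes to self on the fragmentation of `CNC(O)C(=O)C=O`. What the forecaster could see: the drawn structures, the list of bonds that change, the method and the medium. What it could not see: any energy, length or bond order from the calculation.

The structures first. The whole reaction is `C[NH:8][CH:7]([OH:6])[C:1](=O)[CH:3]=[O:5]>>O=[C:1]=[CH:3][OH:5].C[NH:8][CH:7]=[O:6]`. The hydroxyl hydrogen H6 sits on O6, and O6 sits on C7, which also carries the methylamino nitrogen N8. C7 is joined to C1, the ketone carbon, and C1 is joined to C3, the aldehyde carbon with O5. In this step O5-H6 forms, O6-H6 breaks and C1-C7 breaks. The reacting atoms H6, O6, C7, C1, C3 and O5 close a ring of six at the transition state. The products are `O=C=CO` and `CNC=O`.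

Now the forecast. The forecaster pictured a single cyclic motion in which the hydrogen shift and the carbon-carbon cleavage would go along with each other. The forecaster reasoned that the methylamino group on C7 should stabilise the developing carbonyl there, and that this should make the cleavage of C1-C7 cheaper. The forecaster argued that the ketene fragment should be high in energy, and that this should push the barrier up. It reasoned that breaking a carbon-carbon single bond in the same motion as a hydrogen shift should be costly. Weighing these, it guessed its barrier. For the geometry, the forecaster expected H6 to lie roughly midway between the two oxygens, with the forming O5-H6 contact expected to be somewhat longer than the breaking O6-H6 bond. The forecaster thought that both should be stretched beyond a normal hydroxyl bond. The forecaster judged that the transition state should sit in the middle of the path.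

Then the calculation, geometry before energy. For reference, the starting minimum has O6-H6 measuring 0.97 Å at the reactant end of the path and C1-C7 measuring 1.53 Å. The saddle point shows lengths of 1.38 Å for O5-H6 and 1.08 Å for O6-H6 and 2.16 Å for C1-C7 at the transition state. To be clear about the terms that come next, charges are IAO charges and bond orders are Wiberg bond orders in the IAO basis, at B3LYP-D3(BJ)/def2-SVP. The calculation gives an O5-H6 bond order of 0.28 at the transition state, an O6-H6 bond order of 0.59 and a C1-C7 bond order of 0.31. In terms of progress, C1-C7 stands at 66% of its change in bond order, and O5-H6 stands at 34% of its change in bond order. For the two bonds to hydrogen, at the transition state, O5-H6 and O6-H6 are about equally far along. Over all three, on average the three forming and breaking bonds stand at 45% of their change in bond order at the transition state. As for the course of the path, along the path the bonds change in one stage.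

Energy convention, noted once: barriers are counted from the minimum at the reactant end of the path; unless something else is named they are given in electronic energy, in the gas phase, at ωB97M-V/def2-TZVP//B3LYP-D3(BJ)/def2-SVP. The calculation gives a barrier of 37.8 kcal/mol in electronic energy above the minimum at the reactant end of the path at ωB97M-V/def2-TZVP//B3LYP-D3(BJ)/def2-SVP in the gas phase. Between the two ends it gives a reaction energy of 3.6 kcal/mol in electronic energy between the minima at the two ends of the path at ωB97M-V/def2-TZVP//B3LYP-D3(BJ)/def2-SVP in the gas phase.

Verdicts, item by item. On the barrier: the blind forecast of 37.0 kcal/mol for the barrier in electronic energy above the minimum at the reactant end of the path at ωB97M-V/def2-TZVP//B3LYP-D3(BJ)/def2-SVP in the gas phase came out 0.8 kcal/mol too low, which counts as a hit. On the forming bond to hydrogen: the blind forecast of 1.25 Å for O5-H6 at the transition state came out 0.13 Å too short, which counts as a hit. On the breaking one: the forecast of 1.17 Å for O6-H6 came out 0.09 Å too long, which counts as a hit. On where the saddle point lies along the path: the blind forecast that the transition state would be central holds: the transition state is central.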